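The trifluoromethoxy member: `CC[B:3](CC)[CH2:4]/[CH:2]=[CH:1]/OC(F)(F)F>>CC[B:3](CC)[C@@H:1](OC(F)(F)F)[CH:2]=[CH2:4]`
The cyano member: `CC[B:3](CC)[CH2:4]/[CH:2]=[CH:1]/C#N>>CC[B:3](CC)[C@@H:1](C#N)[CH:2]=[CH2:4]`

As drawn, from left to right, either reaction is a 1,3-borotropic shift of an allylboron compound.

What stays the same in both: the boron atom B3 carries two ethyl groups, and no bond of theirs changes. Its third bond goes to the methylene carbon C4. C4 is bonded to C2, and C2 is double-bonded to C1. So each reactant is a three-carbon allyl chain with boron on one end. In both reactions B3-C1 forms and B3-C4 breaks, which puts boron on the opposite end of the chain. C2-C1 drops to a single bond and C4-C2 rises to a double bond.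

Only the group on C1 differs. In the trifluoromethoxy member C1 carries a trifluoromethoxy group, attached through its oxygen. In the cyano member C1 carries a cyano group, attached through its carbon. Either way the group stands directly on a reacting atom: C1 is the atom that takes the new bond to boron. The group's own bonds stay as drawn on both sides of the arrow.

In each product C1 is a stereocentre bearing B3, the group, one hydrogen and C2, and C2 and C4 make a terminal vinyl group.

A gap is called only where it is larger than 1.0 kcal/mol; the level B3LYP-D3(BJ)/def2-SVP and the gas phase apply to every barrier here; a barrier means, for both members, the height above the reactant at its lowest located minimum; both kinds of energy rest on the geometries computed at B3LYP-D3(BJ)/def2-SVP, and the harmonic frequencies are computed there too; 298.15 K and 1 atm, ideal gas, are the conditions of the free energies.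

The trifluoromethoxy member comes to a barrier of 14.5 kcal/mol in electronic energy, the cyano member to one of 15.9 kcal/mol: the two lie 1.4 kcal/mol apart, and the trifluoromethoxy member has the lower barrier.

In free energy the calculation gives 17.4 kcal/mol for the trifluoromethoxy member and 19.8 kcal/mol for the cyano member; the gap is 2.4 kcal/mol, and the lower barrier is the trifluoromethoxy member's.

With the change of the kind of energy the trifluoromethoxy member's barrier moves by +2.9 kcal/mol and the cyano member's by +3.9 kcal/mol; with its sign, as the cyano member's barrier less the trifluoromethoxy member's, the gap reads +1.4 kcal/mol and then +2.4 kcal/mol: a move of 1.0 kcal/mol.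

Among 130 counted pairs that 95 reactions of the class form, barriers move by 2.2 kcal/mol in the median, gaps by 0.5 kcal/mol, each taken without its sign; in eight of ten pairs the gap moves by 0.9 kcal/mol at most; 88 of the pairs have a gap that is called in electronic energy: in free energy the order is kept in 82 of these, turned round in none and too close to call in 6; the count takes in this pair too.

As for a further pair of this class, the gap in electronic energy stands for the gap in free energy, give or take 0.9 kcal/mol in eight cases of ten; a barrier by itself moves by 2.2 kcal/mol in the median, at least twice as far as a gap (0.5 kcal/mol); none of these numbers says how accurate the harmonic treatment is.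

This pair's own move of the gap, 1.0 kcal/mol, lies beyond the 0.9 kcal/mol that covers eight cases of ten; the pair's order holds: the trifluoromethoxy member has the lower barrier in electronic energy and in free energy.

How often such an estimate holds was counted on some computed cases of the class; for further cases it may hold less often.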